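What exactly gets joined to what in this step, `C/[N:6]=[N+:1](\C)[N-:3]C(=O)C(F)F.Cl[C:7]#[CH:4]>>C[N:6]1[N:1](C)[N:3](C(=O)C(F)F)[C:7](Cl)=[CH:4]1`?

Let us begin with the groups on the reacting atoms. In `C/[N:6]=[N+:1](\C)[N-:3]C(=O)C(F)F` a chain of three nitrogens runs N6, N1, N3: N6 and N1 each carry a methyl group, and N3 carries a difluoroacetyl group, bound through its carbonyl carbon. N6 and N1 share a double bond, N1 bears the positive formal charge and N3 the negative one. The other molecule, `Cl[C:7]#[CH:4]`, is chloroacetylene: C7 carries the chlorine, C4 a hydrogen, and C4-C7 is a triple bond. As drawn, from left to right, this step is a 1,3-dipolar cycloaddition of an azimine to an alkyne.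

Now to your question. The two ends of the nitrogen chain are joined to the two alkyne carbons. N6-C4 forms between the methyl-bearing nitrogen and the hydrogen-bearing carbon, and N3-C7 forms between the acylated nitrogen and the chlorine-bearing carbon. No bond breaks as drawn. N6-N1 drops to a single bond, and C4-C7 is a double bond on the product side. The product, `C[N:6]1[N:1](C)[N:3](C(=O)C(F)F)[C:7](Cl)=[CH:4]1`, is a five-membered ring of three nitrogens and two carbons, and it has no formal charges.

All energies are electronic energies in the gas phase; each reaction energy is taken between the separate, relaxed molecules of the two sides; only the level of the energy changes: the geometries are those of B3LYP-D3(BJ)/def2-SVP. The reaction energy of this step is -66.2 kcal/mol at B3LYP-D3(BJ)/def2-SVP, -55.7 kcal/mol at B3LYP-D3(BJ)/def2-TZVP: the reaction energy shifts by +10.5 kcal/mol. Within the class, over 413 counted steps, shifts run from +7.8 kcal/mol to +11.4 kcal/mol in eight cases of ten, with a median of +9.5 kcal/mol; this step is among those counted and lies inside that span. As to a further step of the class, add 9.5 kcal/mol to its reaction energy at B3LYP-D3(BJ)/def2-SVP to estimate the one at B3LYP-D3(BJ)/def2-TZVP, allowing 1.9 kcal/mol (how far the span above reaches from its median); that margin is on the change of level alone. Worked on this step, -66.2 kcal/mol plus 9.5 kcal/mol makes -56.7 kcal/mol; at B3LYP-D3(BJ)/def2-TZVP the calculation gives -55.7 kcal/mol; 1.0 kcal/mol apart, inside the margin.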